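Notes to self on a ring opening, starting from the drawing. The reactant `C[c:9]1[n:8][c:5](O)[nH:3][cH:7]1` is a five-membered ring with two nitrogens. C5 carries a hydroxyl group and is bonded to both N3 and N8. N3 carries a hydrogen. C9 carries a methyl group and is bonded to N8 and C7. C7 has only a hydrogen and links C9 to N3.

The product `[H]/[N:3]=[CH:7]\[C:9](C)=[N+:8]=[C-:5]O` is an open chain. The one bond that breaks is N3-C5. Once it is gone, C5 keeps its hydroxyl group and hangs on N8 alone, drawn with a negative formal charge next to a positive one on N8. At the other end of the chain N3 keeps its hydrogen and is drawn as an imine nitrogen, doubly bonded to C7. The methyl group stays on C9 throughout. No new bond forms in this step.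

The saddle point and the minima on both sides of it were optimised at B3LYP-D3(BJ)/def2-SVP; every other level is a single point on those geometries.

Questions to keep open while reading on. How high is the barrier for opening this ring? How far does that number differ when the dispersion term is left out? How far does it differ at the other level?

Convention before any energy: unless something else is named, an energy here is an electronic energy at B3LYP-D3(BJ)/def2-SVP in the gas phase, and a barrier is counted from the minimum at the reactant end of the path.

Shifts before absolute values. On the dispersion correction, at B3LYP-D3(BJ)/def2-SVP, in electronic energy, the D3(BJ) dispersion term moves the barrier, counted from the minimum at the reactant end of the path, by 0.7 kcal/mol, which counts as about the same. Then the change of level: set against B3LYP-D3(BJ)/def2-SVP, M06-2X/def2-TZVP//B3LYP-D3(BJ)/def2-SVP raises the barrier, counted from the minimum at the reactant end of the path, by 6.4 kcal/mol, both in electronic energy in the gas phase.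

Now the barriers themselves, in that order of levels: on the geometries optimised at B3LYP-D3(BJ)/def2-SVP, the saddle point's and those of the minima on both sides, the barrier in electronic energy above the minimum at the reactant end of the path in the gas phase comes to 76.2 kcal/mol at B3LYP-D3(BJ)/def2-SVP, 77.0 kcal/mol at B3LYP/def2-SVP and 82.7 kcal/mol at M06-2X/def2-TZVP.

The reaction energies get their own paragraph. At the geometry's own level the open chain comes with a 65.3 kcal/mol reaction energy in electronic energy between the minima at the two ends of the path at B3LYP-D3(BJ)/def2-SVP in the gas phase. With the dispersion term left out, the result is a 65.5 kcal/mol reaction energy in electronic energy between the minima at the two ends of the path at B3LYP/def2-SVP//B3LYP-D3(BJ)/def2-SVP in the gas phase. The remaining single point yields a 70.6 kcal/mol reaction energy in electronic energy between the minima at the two ends of the path at M06-2X/def2-TZVP//B3LYP-D3(BJ)/def2-SVP in the gas phase.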